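Start at the reactant end of the path, before any bond has started to change: two separate molecules, nothing joined yet. The step as drawn is `C/[N:3]=[N+:2](\C)[N-:5]C(=O)C(F)(F)F.COC[CH:8]=[CH2:6]>>COC[C@H:8]1[N:5](C(=O)C(F)(F)F)[N:2](C)[N:3](C)[CH2:6]1`. As drawn, from left to right, this step is a 1,3-dipolar cycloaddition of an azimine to an alkene.

The azimine is `C/[N:3]=[N+:2](\C)[N-:5]C(=O)C(F)(F)F`, a chain of three nitrogens running N3, N2, N5. N3 carries a methyl group and is double-bonded to N2. N2 carries a second methyl group and the formal positive charge. N5 carries the formal negative charge and the trifluoroacetyl group: the carbonyl carbon sits directly on N5, and the three fluorines sit on the carbon next to it. The alkene is `COC[CH:8]=[CH2:6]`. C6 is a bare methylene end, with two hydrogens and no other group. C8 carries one hydrogen and a methoxymethyl group, with the ether oxygen one carbon away from C8.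

Which end goes where? As drawn, the methyl-bearing N3 meets the bare C6, and the acylated N5 meets the substituted C8. N3-C6 forms and N5-C8 forms: two new bonds, one at each end of the nitrogen chain. N3-N2 drops to a single bond. C6-C8 drops to a single bond. N2-N5 is drawn single on both sides, and the formal charges on N2 and N5 are gone from the drawn product.

That product is `COC[C@H:8]1[N:5](C(=O)C(F)(F)F)[N:2](C)[N:3](C)[CH2:6]1`, a neutral five-membered ring that runs C8, N5, N2, N3, C6 and back to C8. Each nitrogen keeps its group: a methyl on N3, a methyl on N2, the trifluoroacetyl group on N5. C8 keeps its methoxymethyl group and its hydrogen and is drawn as a stereocentre. C6 is now a ring methylene between N3 and C8. No atom leaves: everything in the two reactants ends up in this one molecule.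

At the saddle point, N3, N2, N5, C8 and C6 make a ring of five atoms, endo.

Counted from the complex of the two partners, the energies are electronic, at B3LYP-D3(BJ)/def2-SVP in the gas phase; how far a bond has come is measured by the share made of its change in Wiberg bond order from end to end of the path. 13.6 kcal/mol is the barrier, -33.2 kcal/mol the reaction energy. The saddle point has N3-C6 at 2.08 Å (bond order 0.42) and N5-C8 at 2.15 Å (bond order 0.34). There the two forming bonds have come 38% of their way on the mean; in its class, 45 steps computed alike, the median is 39% and eight of ten lie between 35% and 41%: this step lies inside that span. These steps split at their median reaction energy, -26.9 kcal/mol: the more downhill half has its saddle points at a median of 38%, the other half at 40%: in this class the bonds have come less far at the saddle points of the more downhill steps; this step is of the more downhill half. From class to class: of the 87 classes computed alike, the third whose median reaction energies are the most downhill (-107.9 kcal/mol to -31.5 kcal/mol) has its classes' saddle points at a median of 27%, the middle third 39%, the third at the uphill end (-9.5 kcal/mol to +39.7 kcal/mol) 51%; this step's class, at -26.9 kcal/mol, is of the middle third; for related steps textbooks know this direction, the more downhill the earlier the saddle point, as the Hammond postulate. Eight of ten or more of the steps of this step's class keep within 4 points of its median; allow for as much on a next step of the class; less far the more downhill that next step is.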